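`C/[N+:5]([CH2-:6])=[CH:7]/[C:9](C)=O.CO/[CH:2]=[CH:3]/C`

Look first at what sits on the reacting atoms. On the first molecule, C7 carries an acetyl group, C6 is a bare methylene end, and N5 between them bears a methyl group. On the second molecule, C2 carries a methoxy group and C3 a methyl group. Here is the step as drawn: `C/[N+:5]([CH2-:6])=[CH:7]/[C:9](C)=O.CO/[CH:2]=[CH:3]/C>>CO[C@@H:2]1[C@H:7]([C:9](C)=O)[N:5](C)[CH2:6][C@H:3]1C`. As drawn, from left to right, this step is a 1,3-dipolar cycloaddition of an azomethine ylide to an alkene. Which bonds must form? C7-C2 and C6-C3 are the new bonds. The product, as drawn, contains a five-membered ring.

What would you forecast from that alone? The forecaster reasoned that the barrier would pay for the delocalization lost in the ylide and for twisting the alkene. It expected the acetyl group to lower the frontier orbitals of the ylide and the methoxy group to raise the occupied orbital of the alkene. That pairing should give a good orbital match. The forecaster thought that the acetyl group would come close to the methoxy group, and that this contact should cost energy. For the overall energy, it reasoned that two pi bonds would give way to two single bonds. The forecaster argued that the conjugation lost from the ylide on ring closure would take back part of that gain.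

So how high is the barrier? Unless something else is named, an energy here is an electronic energy at ωB97M-V/def2-TZVP on geometries from B3LYP-D3(BJ)/def2-SVP in the gas phase and a barrier is counted from the separated molecules. This step's numbers are for its endo transition state, which lies above the exo one. Endo and exo go by the alkene's methyl group here, and not by its ether group. The calculation gives an 8.9 kcal/mol barrier above the separated molecules, in electronic energy at ωB97M-V/def2-TZVP//B3LYP-D3(BJ)/def2-SVP in the gas phase. The blind forecast of 13.0 kcal/mol for the barrier in electronic energy above the separated molecules at ωB97M-V/def2-TZVP//B3LYP-D3(BJ)/def2-SVP in the gas phase turned out 4.1 kcal/mol too high.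

Does the starting point of the count matter? Take the complex that the two molecules form as your zero. The same saddle point then has a 15.5 kcal/mol barrier above the complex of the two partners, in electronic energy at ωB97M-V/def2-TZVP//B3LYP-D3(BJ)/def2-SVP in the gas phase. Now ask the same question at the level of the geometries themselves. Counted from the complex of the two partners the barrier in electronic energy at B3LYP-D3(BJ)/def2-SVP in the gas phase is 9.2 kcal/mol higher than counted from the separated molecules. Keep basis-set superposition in mind: with a double-zeta basis, partners that sit close use each other's basis functions, so the complex and the saddle point both come out a few kcal/mol too low relative to the separated molecules.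

What do other levels make of one set of structures? One set of structures, the saddle point and the minima on both sides as optimised at B3LYP-D3(BJ)/def2-SVP, gives a barrier in electronic energy above the separated molecules in the gas phase of 3.0 kcal/mol at B3LYP-D3(BJ)/def2-SVP, 8.0 kcal/mol at B3LYP-D3(BJ)/def2-TZVP, 8.8 kcal/mol at M06-2X/def2-TZVP, 9.4 kcal/mol at ωB97X-D/def2-TZVP and 8.9 kcal/mol at ωB97M-V/def2-TZVP. How far does each move carry you from the level of the geometries? Set against B3LYP-D3(BJ)/def2-SVP, B3LYP-D3(BJ)/def2-TZVP//B3LYP-D3(BJ)/def2-SVP raises the barrier, counted from the separated molecules, by 5.0 kcal/mol; both barriers are in electronic energy in the gas phase. Then, set against B3LYP-D3(BJ)/def2-SVP, M06-2X/def2-TZVP//B3LYP-D3(BJ)/def2-SVP raises the barrier, counted from the separated molecules, by 5.8 kcal/mol; both barriers are in electronic energy in the gas phase. Likewise, set against B3LYP-D3(BJ)/def2-SVP, ωB97X-D/def2-TZVP//B3LYP-D3(BJ)/def2-SVP raises the barrier, counted from the separated molecules, by 6.4 kcal/mol; both barriers are in electronic energy in the gas phase.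

What if you change the surroundings? The barrier, counted from the separated molecules, rises by 2.7 kcal/mol on the way from the gas phase into a conductor-like polarizable continuum model of acetonitrile, at B3LYP-D3(BJ)/def2-SVP, in electronic energy; the barrier, counted from the separated molecules, rises by 2.6 kcal/mol on the way from the gas phase into the SMD (solvation model based on density) continuum model of acetonitrile, at B3LYP-D3(BJ)/def2-SVP, in electronic energy. For the other solvent, the barrier, counted from the separated molecules, rises by 1.5 kcal/mol on the way from the gas phase into a conductor-like polarizable continuum model of toluene, at B3LYP-D3(BJ)/def2-SVP, in electronic energy; the barrier, counted from the separated molecules, rises by 1.9 kcal/mol on the way from the gas phase into the SMD (solvation model based on density) continuum model of toluene, at B3LYP-D3(BJ)/def2-SVP, in electronic energy.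

Where does the step lead? The step has a reaction energy that comes to -53.9 kcal/mol between the separate, relaxed molecules of the two sides, in electronic energy at ωB97M-V/def2-TZVP//B3LYP-D3(BJ)/def2-SVP in the gas phase. The blind forecast of -33.0 kcal/mol for the reaction energy in electronic energy between the separate, relaxed molecules of the two sides at ωB97M-V/def2-TZVP//B3LYP-D3(BJ)/def2-SVP in the gas phase turned out 20.9 kcal/mol too high. The path has a reaction energy that comes to -45.5 kcal/mol between the minima at the two ends of the path, in electronic energy at ωB97M-V/def2-TZVP//B3LYP-D3(BJ)/def2-SVP in the gas phase. The same path has a reaction energy that comes to -37.1 kcal/mol between the minima at the two ends of the path, in electronic energy at B3LYP-D3(BJ)/def2-SVP in the gas phase.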